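Two bonds have to be made and one broken in `C[C:4]#[CH:5].CC(C)[S:7][OH:3]>>CC(C)[S@@:7]([C:4](C)=[CH2:5])=[O:3]`. One reactant is a terminal alkyne: its triple bond joins C4, which carries a methyl group, to C5, which carries a hydrogen. The other reactant is a sulfenic acid, in which S7 carries an isopropyl group and is joined to O3, and O3 carries H3. In the reaction, H3 passes from oxygen to the terminal carbon of the alkyne: O3-H3 breaks and C5-H3 forms. In the same step C4-S7 forms, joining the sulfur to the methyl-bearing carbon of the alkyne. The product is a vinyl sulfoxide. C5-C4 drops to a double bond, S7-O3 rises to a double bond, C5 is now a methylene end bearing the former H3, and C4 bears S7 beside its methyl group. S7 now carries two carbon groups, the isopropyl group and C4, together with O3, a sulfoxide oxygen with no hydrogen on it.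

For this reaction's class there is a card (the numbers of one class's reactions, counted together), made from 38 reactions that we computed ourselves; as drawn, each is a syn addition of a sulfenic acid to an alkyne over five centres, giving the vinyl sulfoxide; they all pair ethyne or a terminal alkyne with methanesulfenic acid or another sulfenic acid; they have 5 to 9 non-hydrogen atoms in all. Among the card's reactions the group on the triple bond and the group on the sulfur of a sulfenic acid change. The level is ωB97M-V/def2-TZVP//B3LYP-D3(BJ)/def2-SVP in the gas phase, the energies are electronic, and a barrier counts from the separated molecules. On the card the middle eight tenths of the barriers run from 8.6 kcal/mol to 15.7 kcal/mol, around a median of 13.2 kcal/mol. As an estimate for a member left out, the median of the others has a mean absolute error of 1.9 kcal/mol; for 61% of the members it lies within two kcal/mol. Estimated from the other members alone, this reaction's barrier is 13.1 kcal/mol. Computed, this reaction's barrier comes to 14.4 kcal/mol. That lies inside the span of the card's middle eight tenths. The estimate missed by 1.3 kcal/mol, too low; that is smaller than the card's mean error of 1.9 kcal/mol. At the saddle point, eight of ten of the card's reactions show C5-H3 at 1.43 Å to 1.59 Å; estimate 1.46 Å, calculation 1.45 Å; eight of ten of the card's reactions show C4-S7 at 2.32 Å to 2.42 Å; estimate 2.38 Å, calculation 2.39 Å; eight of ten of the card's reactions show O3-H3 at 1.08 Å to 1.17 Å; estimate 1.15 Å, calculation 1.16 Å.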